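`C/[N:7]=[N+:4](\C)[N-:1]C(=O)C(F)(F)F.COC[CH:3]=[CH2:9]`

In the chain of three nitrogen atoms, N1 carries a trifluoroacetyl group and a formal negative charge, N4 carries a methyl group and a formal positive charge, and N7 carries a methyl group and a double bond to N4. The alkene bears a methoxymethyl group on C3, and C9 is a methylene end. The reaction as drawn is `C/[N:7]=[N+:4](\C)[N-:1]C(=O)C(F)(F)F.COC[CH:3]=[CH2:9]>>COC[C@@H:3]1[N:1](C(=O)C(F)(F)F)[N:4](C)[N:7](C)[CH2:9]1`. The step drawn here, read from left to right, is a 1,3-dipolar cycloaddition of an azimine to an alkene. Reading the two sides, N7-C9 and N1-C3 are new bonds, while N7-N4 drops to a single bond and C9-C3 drops to a single bond. The product holds a ring of five atoms, C3, N1, N4, N7 and C9, with methyl groups on N4 and N7, and its formal charges are gone. The saddle point treated here has the exo shape, with the methoxymethyl group as the reference group. It and the minima on both sides were optimised at B3LYP-D3(BJ)/def2-SVP in the gas phase. How high is this saddle point above the starting molecules? What does the count give from the complex of the two partners? And what number does each further level give for this saddle point?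

Unless something else is named, an energy here is an electronic energy at B3LYP-D3(BJ)/def2-SVP in the gas phase, and a barrier is counted from the separated molecules. The calculation gives the step a barrier of 1.8 kcal/mol in electronic energy above the separated molecules at B3LYP-D3(BJ)/def2-SVP in the gas phase. The two partners also form a complex, and from it the step has a barrier of 11.7 kcal/mol in electronic energy above the complex of the two partners at B3LYP-D3(BJ)/def2-SVP in the gas phase. Counted from the complex of the two partners the barrier in electronic energy at B3LYP-D3(BJ)/def2-SVP in the gas phase is 9.9 kcal/mol higher than counted from the separated molecules. One caution: in a basis of this size each partner borrows the other's basis functions once the two are close, which lowers the complex and the transition state by a few kcal/mol against the separated molecules (basis-set superposition). For the two sides of the step, the optimised minima give a -51.5 kcal/mol reaction energy in electronic energy between the separate, relaxed molecules of the two sides at B3LYP-D3(BJ)/def2-SVP in the gas phase.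

Every further level is a single point on the optimised structures, and nothing is optimised anew. Two such levels are available, and they are taken one after the other. Take M06-2X/def2-TZVP. Here the step has a barrier of 12.0 kcal/mol in electronic energy above the separated molecules at M06-2X/def2-TZVP//B3LYP-D3(BJ)/def2-SVP in the gas phase. In electronic energy in the gas phase, the change from B3LYP-D3(BJ)/def2-SVP to M06-2X/def2-TZVP//B3LYP-D3(BJ)/def2-SVP raises the barrier, counted from the separated molecules, by 10.3 kcal/mol. The two sides of the step stand apart by a -50.0 kcal/mol reaction energy in electronic energy between the separate, relaxed molecules of the two sides at M06-2X/def2-TZVP//B3LYP-D3(BJ)/def2-SVP in the gas phase. Then take ωB97X-D/def2-SVP. The saddle point now gives a barrier of 5.0 kcal/mol in electronic energy above the separated molecules at ωB97X-D/def2-SVP//B3LYP-D3(BJ)/def2-SVP in the gas phase. In electronic energy in the gas phase, the change from B3LYP-D3(BJ)/def2-SVP to ωB97X-D/def2-SVP//B3LYP-D3(BJ)/def2-SVP raises the barrier, counted from the separated molecules, by 3.2 kcal/mol. For the two sides of the step, the calculation has a -60.0 kcal/mol reaction energy in electronic energy between the separate, relaxed molecules of the two sides at ωB97X-D/def2-SVP//B3LYP-D3(BJ)/def2-SVP in the gas phase.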